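Which bonds have to be made and broken between the labelled atoms in `C[C:9]#[N+:5][S-:7].CC[C:3]#[C:8]C(=O)OC>>CC[c:3]1[s:7][n:5][c:9](C)[c:8]1C(=O)OC`, and what does the drawing place at each reacting atom?

As drawn, from left to right, this step is a 1,3-dipolar cycloaddition of a nitrile sulfide to an alkyne.

Two bonds have to be made, C9-C8 and S7-C3, and neither exists on the left. No bond is gone outright. C9-N5 and C8-C3, each drawn triple on the left, both stand as ring bonds on the right.

One reactant, `C[C:9]#[N+:5][S-:7]`, is a chain of three heavy atoms, C9, N5 and S7, with a methyl group on C9. In it N5 carries a formal positive charge and the terminal S7 a formal negative charge, and S7 bears no substituent. The other reactant, `CC[C:3]#[C:8]C(=O)OC`, is an open-chain alkyne with two different ends: C3 bears an ethyl group, and C8 bears a methyl ester group, bound through its carbonyl carbon.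

The product, `CC[c:3]1[s:7][n:5][c:9](C)[c:8]1C(=O)OC`, is one neutral molecule, an isothiazole. Its five-membered ring runs C3, S7, N5, C9, C8 and back to C3, with the sulfur bound to the ethyl-bearing carbon and C9 bound to the ester-bearing carbon. N5 and S7 carry no formal charge in it.

Both levels are run on one set of geometries, from B3LYP-D3(BJ)/def2-SVP; a reaction energy is the difference between the separate, relaxed molecules of the two sides; the energies are electronic, in the gas phase.

This step's reaction energy is -83.2 kcal/mol at M06-2X/def2-TZVP and -89.6 kcal/mol at ωB97M-V/def2-TZVP: a shift of -6.4 kcal/mol.

Over 396 counted steps of this class, the shift has its median at -6.8 kcal/mol; -7.8 kcal/mol to -5.9 kcal/mol holds eight of ten; this step is among those counted and lies inside that span.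

For a further step of this class, take 6.8 kcal/mol off its reaction energy at M06-2X/def2-TZVP to estimate the one at ωB97M-V/def2-TZVP, allowing 1.0 kcal/mol (how far that span reaches from its median); the margin tells how well the one level can stand in for the other in this class, not how accurate either is.

This step by the rule: -83.2 kcal/mol less 6.8 kcal/mol comes to -90.0 kcal/mol, where ωB97M-V/def2-TZVP gives -89.6 kcal/mol; the difference, 0.4 kcal/mol, is inside the margin.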